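`CN1[CH2:1][CH:2]=[C:6](C(F)F)[CH2:7]1`

Question: how high is the barrier for making H1-H7 and breaking H1-C1 and C7-H7 in `CN1[CH2:1][CH:2]=[C:6](C(F)F)[CH2:7]1>>Cn1[cH:1][cH:2][c:6](C(F)F)[cH:7]1.[H][H]`, and what margin belongs on a further reaction of the class?

As drawn, from left to right, this step is a loss of dihydrogen from a five-membered ring (a 1,4-elimination across the ring).

The reactant, `CN1[CH2:1][CH:2]=[C:6](C(F)F)[CH2:7]1`, is a ring of five atoms: the nitrogen, C1, C2, C6 and C7, in that order around the ring. The nitrogen carries a methyl group and is bonded to both C1 and C7. All atoms are neutral as drawn. C1 and C7 are the two methylene carbons of the ring, and each bears two hydrogens. H1 is one of the pair on C1, and H7 is one of the pair on C7. The other hydrogen on each of these carbons stays where it is. Through the nitrogen, H1 and H7 are linked by the chain C1, nitrogen, C7.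

C2 and C6 are joined by the one double bond of the ring. C2 bears one hydrogen. C6 bears a difluoromethyl group, whose carbon carries two fluorines and one hydrogen. C6 is bonded to C7, and C2 is bonded to C1. Neither reacting hydrogen stands on C2 or C6.

H1-C1 breaks, C7-H7 breaks, and H1-H7 forms, which releases one molecule of dihydrogen, `[H][H]`. The ring stays closed, and the nitrogen keeps its methyl group. In the product, `Cn1[cH:1][cH:2][c:6](C(F)F)[cH:7]1`, a pyrrole ring, C1-C2 rises to a double bond, C6-C7 rises to a double bond, and C2-C6 drops to a single bond between them. C1 and C7 now bear one hydrogen each.

Counted from the reactant at its lowest located minimum; in this class one molecule passes through the saddle point; all at B3LYP-D3(BJ)/def2-SVP, geometries and harmonic frequencies too, as an ideal gas at 298.15 K and 1 atm. Added here are the changes in zero-point energy and thermal enthalpy and the entropy term, which is minus the temperature times the change in entropy. In electronic energy 46.0 kcal/mol, in free energy 41.8 kcal/mol: this reaction's correction comes to -4.2 kcal/mol. In the 159 reactions counted for this class the median correction is -4.1 kcal/mol, four in five from -4.8 kcal/mol to -3.7 kcal/mol; here it lies inside that range. Taking 4.1 kcal/mol off the electronic barrier of each of these reactions gave the one in free energy to within 0.7 kcal/mol in at least four cases in five: the margin to keep. 46.0 kcal/mol less 4.1 kcal/mol leaves 41.9 kcal/mol; computed: 41.8 kcal/mol; the gap, 0.1 kcal/mol, lies inside the margin.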